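`CC[N:5]=[N+:4]=[N-:2].FC(F)(F)OC[C:9]#[CH:6]>>CC[n:5]1[n:4][n:2][c:9](COC(F)(F)F)[cH:6]1`

`CC[N:5]=[N+:4]=[N-:2].CC(=O)OCC[C:9]#[CH:6]>>CC[n:5]1[n:4][n:2][c:9](CCOC(C)=O)[cH:6]1`

Each of the two reactions drawn here, read from left to right, is a 1,3-dipolar cycloaddition of an azide to an alkyne.

The single change between the two structures lies in the side chain of the alkyne: the trifluoromethoxy member carries a trifluoromethoxy group where the acetoxymethyl member carries an acetoxymethyl group. In both, the changed group hangs on a methylene carbon joined to C9, so it stands one carbon away from an atom that takes on a new bond. In the trifluoromethoxy member, the group joins that methylene through oxygen, and its carbon bears three fluorines. In the acetoxymethyl member, it joins through a second methylene carbon, which bears the acetate oxygen. The azide is the same in both members: ethyl azide, with the ethyl group on N5, the formal positive charge on N4 and the formal negative charge on N2. Each alkyne is terminal: C6 carries a hydrogen and C9 the side chain. Two bonds form, N5-C6 and N2-C9, joining the ends of the azide to the alkyne carbons. None breaks as drawn: N4 stays between N5 and N2, and C6 stays joined to C9. Each product is a triazole, a five-membered ring of N5, N4, N2, C9 and C6, with the ethyl group on N5, a hydrogen on C6 and the side chain on C9.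

Each structure is the one optimised at B3LYP-D3(BJ)/def2-SVP, whatever the level of its energy; which barrier is the lower is said only for gaps over 1.0 kcal/mol; a barrier means, for both members, the height above the separated molecules; the barriers are given in electronic energy, in the gas phase.

At B3LYP-D3(BJ)/def2-SVP one finds a barrier of 11.1 kcal/mol for the trifluoromethoxy member and of 12.1 kcal/mol for the acetoxymethyl member; with 1.0 kcal/mol between the two, the barriers are too close to call.

The trifluoromethoxy member comes to a barrier of 16.6 kcal/mol at ωB97M-V/def2-TZVP, the acetoxymethyl member to one of 18.7 kcal/mol; between the two lies a gap of 2.1 kcal/mol, the trifluoromethoxy member being the lower.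

The change from B3LYP-D3(BJ)/def2-SVP to ωB97M-V/def2-TZVP moves the trifluoromethoxy member's barrier by +5.5 kcal/mol and the acetoxymethyl member's by +6.6 kcal/mol; the gap between the two, counted as the acetoxymethyl member's barrier less the trifluoromethoxy member's, changes from +1.0 kcal/mol to +2.1 kcal/mol, by 1.1 kcal/mol.

Among 510 counted pairs that 385 reactions of the class form, the median size of a barrier's move is 6.0 kcal/mol, that of a gap's move 0.3 kcal/mol; 0.7 kcal/mol or less is the move of eight gaps in ten; among the 267 pairs with a called gap at B3LYP-D3(BJ)/def2-SVP the order is the same at ωB97M-V/def2-TZVP for 231, the other way round for 1 and too close to call for 35; the count takes in this pair too.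

As for a further pair of this class, the estimate of the gap at ωB97M-V/def2-TZVP is the gap at B3LYP-D3(BJ)/def2-SVP, to within 0.7 kcal/mol in eight cases of ten; a barrier by itself moves by 6.0 kcal/mol in the median, at least twice as far as a gap (0.3 kcal/mol); these numbers leave aside how near either level comes to the truth.

This pair's gap moves by 1.1 kcal/mol, beyond the allowance of 0.7 kcal/mol; too close to call at B3LYP-D3(BJ)/def2-SVP, the pair's order is called at ωB97M-V/def2-TZVP: the trifluoromethoxy member has the lower barrier.

How often such an estimate holds was counted on some computed cases of the class; for further cases it may hold less often.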